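`O=[C:7]([N:3]=[N+:4]=[N-:5])[CH2:2]Cl`

C2-N3 forms while C2-C7 and N3-N4 break: this is the change that every member of the series has to carry out. In the same step C7-N3 rises to a double bond, and N4 and N5 leave as a molecule of dinitrogen, joined by the triple bond of the drawn product. The chloro member can stand for all six: `O=[C:7]([N:3]=[N+:4]=[N-:5])[CH2:2]Cl>>[N:5]#[N:4].O=[C:7]=[N:3][CH2:2]Cl`. C2 starts out bonded to C7, the carbonyl carbon, and finishes bonded to N3, carrying its group with it. C7 keeps its oxygen, and in the drawn product the oxygen, C7 and N3 make up the isocyanate end of the molecule. The group on C2 loses none of its own bonds, and it has no part in the list of bonds that change. Several questions stand open. How high is the barrier, how much does it differ from one group to another, and which other quantity goes along with it?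

The position that varies is the group on C2, the very carbon whose two bonds to C7 and N3 are changing. The attaching atom of that group lies two bonds from C7 in the reactant and two bonds from N3 in the product. By that attaching atom the six members fall into three pairs. In the chloro member `[N-]=[N+]=NC(=O)CCl` and the bromo member `[N-]=[N+]=NC(=O)CBr` it is a halogen, and the chain stops there. In `[N-]=[N+]=NC(=O)CC1OCCO1` and the dimethylcarbamoyl member `CN(C)C(=O)CC(=O)N=[N+]=[N-]` it is a carbon. In the phenoxy member `[N-]=[N+]=NC(=O)COc1ccccc1` and the isopropoxy member `CC(C)OCC(=O)N=[N+]=[N-]` it is an oxygen. Within each of the last two pairs the partners differ further out. In the first structure of the carbon pair the attaching carbon stands in a ring, between two oxygens. The dimethylcarbamoyl group is joined through a carbonyl carbon that also bears a nitrogen with two methyl groups. The phenoxy oxygen continues to a benzene ring, the isopropoxy oxygen to a carbon bearing two methyl groups.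

What does each group do to the migrating carbon while all bonds are still in place? By bond order is meant the Wiberg bond order in the IAO basis, by charge the IAO charge, at B3LYP-D3(BJ)/def2-SVP. The quantity to read is the charge on the carbon that moves, at the start of the path. The calculation has C2 with a charge of -0.27 e at the reactant end of the path for the chloro member, C2 with a charge of -0.08 e at the reactant end of the path for the phenoxy member and C2 with a charge of -0.32 e at the reactant end of the path for the bromo member. The remaining three show C2 with a charge of -0.30 e at the reactant end of the path for the 1,3-dioxolan-2-yl member, C2 with a charge of -0.34 e at the reactant end of the path for the dimethylcarbamoyl member and C2 with a charge of -0.08 e at the reactant end of the path for the isopropoxy member.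

Does the height of the barrier go with these charges? What follows is electronic energy at ωB97M-V/def2-TZVP on geometries from B3LYP-D3(BJ)/def2-SVP in the gas phase wherever nothing else is named, with each barrier counted from the reactant at its lowest located minimum. Across the series the barrier in electronic energy above the reactant at its lowest located minimum at ωB97M-V/def2-TZVP//B3LYP-D3(BJ)/def2-SVP in the gas phase goes up as the charge on C2 at the reactant end of the path goes up. In numbers, a line through the 6 members gives the barrier in electronic energy above the reactant at its lowest located minimum at ωB97M-V/def2-TZVP//B3LYP-D3(BJ)/def2-SVP in the gas phase a slope of 5.3 kcal/mol per e against the charge on C2 at the reactant end of the path, with r squared 0.73 and a scatter of 0.4 kcal/mol. One member can be held back to test that line. The isopropoxy member is the one held back, and the other five fix the line alone. A line against the charge on C2 at the reactant end of the path that was fitted without the isopropoxy member puts the barrier in electronic energy above the reactant at its lowest located minimum at ωB97M-V/def2-TZVP//B3LYP-D3(BJ)/def2-SVP in the gas phase of that member at 29.6 kcal/mol, which came out 0.5 kcal/mol too high.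

The barriers themselves can now be set side by side, beginning with the pair that has a carbon on C2. Here the barrier in electronic energy above the reactant at its lowest located minimum at ωB97M-V/def2-TZVP//B3LYP-D3(BJ)/def2-SVP in the gas phase for the 1,3-dioxolan-2-yl member, 27.7 kcal/mol, and that for the dimethylcarbamoyl member, 27.9 kcal/mol, are about the same. Turning to the chloro and phenoxy members, the barrier in electronic energy above the reactant at its lowest located minimum at ωB97M-V/def2-TZVP//B3LYP-D3(BJ)/def2-SVP in the gas phase for the phenoxy member, 29.6 kcal/mol, is higher than that for the chloro member, 28.2 kcal/mol. The calculation gives the other halogen a barrier of 28.6 kcal/mol in electronic energy above the reactant at its lowest located minimum at ωB97M-V/def2-TZVP//B3LYP-D3(BJ)/def2-SVP in the gas phase for the bromo member. For the member held back in the test, the value is a barrier of 29.1 kcal/mol in electronic energy above the reactant at its lowest located minimum at ωB97M-V/def2-TZVP//B3LYP-D3(BJ)/def2-SVP in the gas phase for the isopropoxy member. The whole set spans a range of 1.9 kcal/mol between the lowest and the highest value of the barrier in electronic energy above the reactant at its lowest located minimum at ωB97M-V/def2-TZVP//B3LYP-D3(BJ)/def2-SVP in the gas phase in the series.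

The structure at the saddle point is the next thing to look at. At what point of the migration does it lie? The transition state is early in all six members. How long is C2-N3, the one bond that forms, at that point in each member? In rising order of the length of C2-N3 at the transition state: the bromo member, 2.15 Å, and the chloro member, 2.16 Å, and the 1,3-dioxolan-2-yl member, 2.17 Å, and the dimethylcarbamoyl member, 2.18 Å, about the same; the phenoxy member, 2.23 Å, and the isopropoxy member, 2.25 Å, about the same. Does the C2-N3 distance at the transition state go along with the barrier here? Among the six members, in every pair that differs in both, the lower barrier in electronic energy above the reactant at its lowest located minimum at ωB97M-V/def2-TZVP//B3LYP-D3(BJ)/def2-SVP in the gas phase goes with the shorter C2-N3 distance at the transition state. The next length is N3-N4, one of the two bonds that break. In rising order of the length of N3-N4 at the transition state: the isopropoxy member, 1.74 Å, and the phenoxy member, 1.77 Å, about the same; the dimethylcarbamoyl member, 1.81 Å, and the chloro member, 1.82 Å, and the 1,3-dioxolan-2-yl member, 1.83 Å, and the bromo member, 1.83 Å, about the same.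

Within a single member, how do the changing bonds stand against one another? N3-N4 is further along than C2-N3 at the transition state of the chloro member, and at the transition state of the chloro member, N3-N4 is further along than C2-C7. The pair with a carbon on C2 allows a further comparison, between the two bonds at C2. C2-C7 and C2-N3 are about equally far along at the transition state of the 1,3-dioxolan-2-yl member, and C2-C7 and C2-N3 are about equally far along at the transition state of the dimethylcarbamoyl member. In the member held back from the line, the bond to N4 can be set against the other two. At the transition state of the isopropoxy member, C2-N3 is less advanced than N3-N4, and at the transition state of the isopropoxy member, N3-N4 is further along than C2-C7.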